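The forecaster thought at once of an acyl shift squeezed into a small ring. The reactant is `C/C(N)=C(\O)C(=O)O`, and with labels the whole step is `C/[C:4](=[C:3](\O)[C:5](=O)O)[NH2:7]>>C[C:4]#[C:3]O.O=[C:5](O)[NH2:7]`. Reading the drawing: C4 carries a methyl group and the amino nitrogen N7, C3 carries a hydroxyl group and the carboxyl carbon C5, and C3 and C4 are joined by a double bond. In the products, `C[C:4]#[C:3]O` and `[NH2:7][C:5](=O)O`, the carboxyl carbon sits on nitrogen. So C5-N7 forms, C5-C3 breaks and C4-N7 breaks. The four reacting atoms C3, C4, N7 and C5 make up a ring of four atoms at the saddle point.

The forecaster reasoned that a four-centre arrangement of this kind would be awkward in shape and poorly matched electronically, so that the barrier should be high. It reasoned that the hydroxyl and methyl groups would steady the reactant but could do nothing for the small ring. The forecaster thought that C5 could take up the nitrogen lone pair, but it expected the nitrogen to pay for letting go of C4. The forecaster judged the alkynol product to be a costly molecule, and it expected a step that climbs steeply in energy. From that it inferred that the transition state should look like the products, that the breaking carbon-carbon bond should be stretched, and that the new carbon-nitrogen bond should be the shorter of the two.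

Now the geometry at the saddle point. The calculation gives C5-N7 at 1.52 Å and C5-C3 at 1.68 Å and C4-N7 at 2.19 Å at the transition state. A word on what the next quantities mean: charges are IAO charges and bond orders are Wiberg bond orders in the IAO basis, at B3LYP-D3(BJ)/def2-SVP on the data set's geometries. For the bond being made, the calculation gives a C5-N7 bond order of 0.84 at the transition state, and C5-N7 has made 72% of its change in bond order. For the two bonds being given up, the bond order of C5-C3 at the transition state, 0.63, is larger than that of C4-N7, 0.30. On how far each of these has come: C5-C3 has made 37% of its change in bond order at the transition state, and C4-N7 has made 73% of its change in bond order. Across the ring, the three forming and breaking bonds have made 61% of their change in bond order on average. For the remaining side of the ring the calculation gives a C3-C4 bond order of 1.94.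

The energies come next, and their convention needs saying: what follows is electronic energy at B3LYP-D3/TZVP in the gas phase wherever nothing else is named, with each barrier counted from the reactant as the data set optimised it on its own. The energies are the RGD1 data set's own, at B3LYP-D3/TZVP; the set assigned the saddle point to this reaction with a trained classifier and reports no path followed from it at a DFT level; bond orders and charges are ours, at B3LYP-D3(BJ)/def2-SVP on the data set's geometries. For the forward step the calculation gives a 94.0 kcal/mol barrier in electronic energy at B3LYP-D3/TZVP in the gas phase (above the reactant as the data set optimised it on its own). Between the two sides it gives a reaction energy of 51.1 kcal/mol in electronic energy at B3LYP-D3/TZVP in the gas phase (between the molecules of the two sides, each as the data set optimised it on its own). For the way back it gives a reverse barrier of 42.9 kcal/mol in electronic energy at B3LYP-D3/TZVP in the gas phase (above the separate products, each as the data set optimised it on its own).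

That leaves the guesses, item by item. On the height of the climb: the blind forecast of 62.0 kcal/mol for the barrier in electronic energy at B3LYP-D3/TZVP in the gas phase (above the reactant as the data set optimised it on its own) came out 32.0 kcal/mol too low. On the new bond to nitrogen: the blind forecast of 1.95 Å for C5-N7 at the transition state came out 0.43 Å too long. On the carbon-carbon bond being given up: the forecast of 2.05 Å for C5-C3 came out 0.37 Å too long. On the look of the saddle point: the blind forecast that the transition state would be late holds: the transition state is late.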